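Take the reaction as drawn, with its labels: `[BH3-:1][NH3+:8].CC(C)/[CH:5]=[N:4]/C>>[BH2:1][NH2:8].CC(C)[CH2:5][NH:4]C`. What sits on the reacting atoms? On the left you have `[BH3-:1][NH3+:8]`, where boron B1 carries three hydrogens, nitrogen N8 carries three hydrogens, and B1 and N8 are bonded to each other. You can read a formal negative charge on B1 and a formal positive charge on N8. Beside it stands `CC(C)/[CH:5]=[N:4]/C`. Its carbon C5 bears one hydrogen and an isopropyl group, its nitrogen N4 bears a methyl group, and C5 and N4 are joined by a double bond.

As drawn, from left to right, this step is a transfer of two hydrogens from an amine borane to an imine.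

Which hydrogens are they? Two of the six on the amine borane move: call them H8 on N8 and H1 on B1. Where does each one end up? The former H8 is bonded to N4 on the right, so H8-N4 forms. The former H1 is bonded to C5 on the right, so H1-C5 forms. That gives two bonds that form, and you can name the two that break: H8-N8 and B1-H1. C5-N4 drops to a single bond. How many atoms take part, then? Six: B1, N8, H8, H1, C5 and N4. The isopropyl group and the methyl group change none of their bonds.

What is new on the right? In `CC(C)[CH2:5][NH:4]C`, C5 now bears two hydrogens and N4 now bears one. In `[BH2:1][NH2:8]`, B1 and N8 each bear two hydrogens, and the formal charges are gone.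

Electronic energies in the gas phase, barriers from the separated molecules; both levels on geometries from B3LYP-D3(BJ)/def2-SVP. Between B3LYP/def2-SVP and B3LYP-D3(BJ)/def2-SVP this step's barrier moves by -6.8 kcal/mol: from 11.5 kcal/mol to 4.7 kcal/mol. The 52 steps of its class computed alike show -7.4 kcal/mol in the median for that change, eight of ten between -8.0 kcal/mol and -6.5 kcal/mol: this step lies inside that span. The barrier at B3LYP/def2-SVP with the class's median added came within 0.9 kcal/mol of the barrier at B3LYP-D3(BJ)/def2-SVP in eight of ten or more of these steps: allow for as much on a next step of the class. This step's own sum, 4.1 kcal/mol, misses its barrier at B3LYP-D3(BJ)/def2-SVP by 0.6 kcal/mol: within the allowance; without the median added the miss is 6.8 kcal/mol; this step is itself among the 52 steps counted. With the geometries unchanged, a better level, ωB97M-V/def2-TZVP, gives this step a barrier of 11.8 kcal/mol.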